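In the drawn step `c1cc(C2CCCC2)[c:2]([N:7]=[N+:4]=[N-:9])[n:1]c1>>c1cc(C2CCCC2)[c:2]2[n:7][n:4][n:9][n:1]2c1`, an azide chain of three nitrogens, N7, N4 and N9, sits on C2 of a pyridine ring. C2 has two ring neighbours: the ring nitrogen N1, and a carbon that bears a cyclopentyl group. The cyclopentyl group is thus bonded to neither N1 nor any atom of the chain. N9, the end of the chain, is the atom that meets N1: N1-N9 forms, and it is the one new bond of the drawn change. On the right-hand side, C2, N7, N4, N9 and N1 make up a five-membered ring with four nitrogens, fused to the six-membered ring of the starting pyridine and sharing C2 and N1 with it. The cyclopentyl group stays on its ring carbon.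

The step drawn here, read from left to right, is an azide-tetrazole ring closure.

The saddle point of this step and the minima on both sides were optimised at B3LYP-D3(BJ)/def2-SVP; every other level discussed below is a single point on those geometries. The drawing leaves two questions open. How high is the barrier to this ring closure? And how far does that number differ from one level to another? Barriers are counted from the reactant at its lowest located minimum; unless something else is named they are given in electronic energy, in the gas phase, at B3LYP-D3(BJ)/def2-SVP.

Four other levels are in view, taken one functional after another, and the shifts come before the barriers themselves. For the basis set on its own, in electronic energy in the gas phase, the change from B3LYP-D3(BJ)/def2-SVP to B3LYP-D3(BJ)/def2-TZVP//B3LYP-D3(BJ)/def2-SVP moves the barrier, counted from the reactant at its lowest located minimum, by 0.1 kcal/mol, which counts as about the same. Next in the order, in electronic energy in the gas phase, the change from B3LYP-D3(BJ)/def2-SVP to B3LYP/6-31G(d)//B3LYP-D3(BJ)/def2-SVP lowers the barrier, counted from the reactant at its lowest located minimum, by 2.6 kcal/mol. Two further levels belong to another functional. For the first of the pair, in electronic energy in the gas phase, the change from B3LYP-D3(BJ)/def2-SVP to M06-2X/6-31G(d)//B3LYP-D3(BJ)/def2-SVP moves the barrier, counted from the reactant at its lowest located minimum, by 1.0 kcal/mol, which counts as about the same. For the second, in electronic energy in the gas phase, the change from B3LYP-D3(BJ)/def2-SVP to M06-2X/6-311+G(d,p)//B3LYP-D3(BJ)/def2-SVP raises the barrier, counted from the reactant at its lowest located minimum, by 2.2 kcal/mol.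

What, then, are the barriers themselves, in the same order? The ring closure faces a 19.5 kcal/mol barrier in electronic energy above the reactant at its lowest located minimum at B3LYP-D3(BJ)/def2-SVP in the gas phase. The single points on those structures give a 19.4 kcal/mol barrier in electronic energy above the reactant at its lowest located minimum at B3LYP-D3(BJ)/def2-TZVP//B3LYP-D3(BJ)/def2-SVP in the gas phase. Next stands a 16.9 kcal/mol barrier in electronic energy above the reactant at its lowest located minimum at B3LYP/6-31G(d)//B3LYP-D3(BJ)/def2-SVP in the gas phase. The pair that remains opens with a 20.5 kcal/mol barrier in electronic energy above the reactant at its lowest located minimum at M06-2X/6-31G(d)//B3LYP-D3(BJ)/def2-SVP in the gas phase. It closes with a 21.7 kcal/mol barrier in electronic energy above the reactant at its lowest located minimum at M06-2X/6-311+G(d,p)//B3LYP-D3(BJ)/def2-SVP in the gas phase.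

And what separates the two ends of the step in energy? For the azide and the fused ring, the calculation has a reaction energy in electronic energy between the separate, relaxed molecules of the two sides at B3LYP-D3(BJ)/def2-SVP in the gas phase that comes to -1.6 kcal/mol. The next level in the order brings a reaction energy in electronic energy between the separate, relaxed molecules of the two sides at B3LYP-D3(BJ)/def2-TZVP//B3LYP-D3(BJ)/def2-SVP in the gas phase that comes to -1.5 kcal/mol. After it stands a reaction energy in electronic energy between the separate, relaxed molecules of the two sides at B3LYP/6-31G(d)//B3LYP-D3(BJ)/def2-SVP in the gas phase that comes to -4.6 kcal/mol. Then comes a reaction energy in electronic energy between the separate, relaxed molecules of the two sides at M06-2X/6-31G(d)//B3LYP-D3(BJ)/def2-SVP in the gas phase that comes to -7.8 kcal/mol. The series ends with a reaction energy in electronic energy between the separate, relaxed molecules of the two sides at M06-2X/6-311+G(d,p)//B3LYP-D3(BJ)/def2-SVP in the gas phase that comes to -5.3 kcal/mol.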